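Look at the drawing with me and start at the atoms that react: `CC(C)(CC#N)[CH:4]=[O+:6][BH3-:1]>>CC(C)(CC#N)[CH2:4][O:6][BH2:1]`. C4 carries one hydrogen of its own, and its other single bond goes to a carbon that bears no hydrogen at all. That neighbouring carbon holds two methyl groups and a methylene group, and the methylene group ends in a cyano group. Count along that chain from C4 and you will find the cyano carbon as the third atom. What sits on the other side of C4? You find O6, joined to it by a double bond and drawn with a formal positive charge. O6 is bonded in turn to B1, which is drawn with a formal negative charge and carries three hydrogens, H1 among them. The left side is therefore one molecule with two opposite formal charges on adjacent atoms, and its net charge is zero.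

As drawn, from left to right, this step is a hydride shift from boron to carbon in the Lewis adduct of a borane and a carbonyl compound.

Now, what changes? Follow H1 with your finger. It starts on B1 and ends on C4. H1-C4 forms and B1-H1 breaks. In the same step, C4-O6 drops to a single bond. And the link between boron and oxygen? You will see it drawn as a single bond on both sides, so the drawing shows no change there.

What does the right side look like? C4 now carries two hydrogens, the former H1 and the one it had from the start, and it is a methylene carbon bonded to O6. O6 has two single bonds, one to C4 and one to B1, and it bears no formal charge. B1 keeps two hydrogens and its bond to O6, and it bears no formal charge either. The product is thus a neutral molecule with an unbroken chain from boron through oxygen to C4.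

What stays untouched? You can check this atom by atom: the carbon next to C4, its two methyl groups, the methylene group and the cyano group are drawn alike on both sides.

Counted from the minimum at the reactant end of the path, the energies are electronic, at B3LYP-D3(BJ)/def2-SVP in the gas phase; how far a bond has come is measured by the share made of its change in Wiberg bond order from end to end of the path. 14.3 kcal/mol is the barrier, -39.3 kcal/mol the reaction energy. At the saddle point H1-C4 measures 2.12 Å (bond order 0.05) and B1-H1 measures 1.24 Å (bond order 0.89). At the saddle point the two forming and breaking bonds have come 5% of their way on the mean; its class, 238 steps computed alike, has a median of 9%, with eight of ten from 5% to 13%: this step lies at the lower edge of that span, within a point of its end. Up to a reaction energy of -37.7 kcal/mol, their median, these steps make up the more downhill half, with saddle points at a median of 11%; the other half at 8%: 3 points apart, the more downhill half the further along, but step by step the tie is weak (a correlation of -0.25 between reaction energy and progress; short of -0.50): in this class the two halves do not part clearly; this step is of the more downhill half. Three classes, computed alike and ordered by their median reaction energies, each with that median and, behind it, the median of how far the bonds have come at its saddle points: this step's class, 238 steps: -37.7 kcal/mol, 9%; a Diels-Alder reaction of a 2-pyrone with an alkene, 181 steps: -14.4 kcal/mol, 40%; a loss of carbon dioxide from a 4-alkylidene beta-lactone to an allene, 60 steps: -3.3 kcal/mol, 61%. Within 4 points of the median of this step's class: there lie eight of ten or more of its steps, and so much a next step of the class has to allow for. At the more reliable ωB97M-V/def2-TZVP the median reaction energy for the Diels-Alder reaction of a 2-pyrone with an alkene would be about -21 kcal/mol in place of -14.4 kcal/mol.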